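Let us start with what the drawing gives us. On the left of the board we have `C/[N:2]=[N+:7](\C)[N-:5]c1c(F)c(F)c(F)c(F)c1F`, a chain of three nitrogens. N2 at one end carries a methyl group and a double bond to N7. N7 in the middle carries a methyl group too, along with the formal plus charge. N5 at the other end carries the pentafluorophenyl ring and the formal minus charge. Beside it we write `[CH:9]#[C:4]Br`, a triple bond between C4, which carries the bromine, and C9, which carries a hydrogen.

The two ends of the chain have to reach the two carbons, and we can draw that in two ways. On path 2, N2 meets C4 and N5 meets C9: `C/[N:2]=[N+:7](\C)[N-:5]c1c(F)c(F)c(F)c(F)c1F.Br[C:4]#[CH:9]>>C[N:2]1[N:7](C)[N:5](c2c(F)c(F)c(F)c(F)c2F)[CH:9]=[C:4]1Br`. On path 1 the partners swap, and N2 meets C9 while N5 meets C4: `C/[N:2]=[N+:7](\C)[N-:5]c1c(F)c(F)c(F)c(F)c1F.Br[C:4]#[CH:9]>>C[N:2]1[N:7](C)[N:5](c2c(F)c(F)c(F)c(F)c2F)[C:4](Br)=[CH:9]1`. Each way, two new bonds form, N2-N7 drops to a single bond, and C4-C9 goes from a triple bond to the double bond of the ring. Each drawn ring has five atoms, three nitrogens and two carbons. The two rings differ in one place: on path 2 the carbon with the bromine ends up bonded to N2 with its methyl group, and on path 1 it ends up bonded to N5 with its pentafluorophenyl ring.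

Before any number, we can ask what the structures alone might say. The forecaster reasoned that N5 would stay the nucleophilic end of the chain and that N2 would act as the electrophilic end. It argued that the lone pairs of the bromine would push charge toward C4 and that C9 would be the more electrophilic carbon, but this argument is probably mistaken, since donation from those lone pairs puts the charge on the far carbon, C9. The forecaster judged that N5 should pair with C9 and N2 with C4, the pairing of path 2. The forecaster pictured the pentafluorophenyl ring and the bromine approaching each other directly on path 1. It reasoned that path 2 would place that ring next to the small hydrogen on C9 and the bromine next to the methyl group on N2. The forecaster expected that path 2 would have the lower barrier. It reasoned that the substituents would be only moderately demanding and that the gap between the barriers would stay limited.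

The level is ωB97M-V/def2-TZVP//B3LYP-D3(BJ)/def2-SVP in the gas phase and the energies are given in electronic energy, unless something else is named; a barrier is counted from the separated molecules. On the two barriers, the blind forecast that path 2 would have the lower barrier holds: the barrier in electronic energy above the separated molecules at ωB97M-V/def2-TZVP//B3LYP-D3(BJ)/def2-SVP in the gas phase on path 1, 18.7 kcal/mol, is higher than that on path 2, 15.5 kcal/mol. The blind forecast of 2.5 kcal/mol for the gap by which path 2 would lie below the other, both barriers taken in electronic energy above the separated molecules at ωB97M-V/def2-TZVP//B3LYP-D3(BJ)/def2-SVP in the gas phase, came out 0.7 kcal/mol too small, which counts as a hit.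

Now we walk each path to its saddle point. Bond orders are Wiberg bond orders in the IAO basis, at B3LYP-D3(BJ)/def2-SVP. Measuring the two forming bonds, we see that N2-C4 at the transition state of path 2, 2.09 Å, is shorter than N5-C9, 2.25 Å. N2-C4 has made 34% of its change in bond order at the transition state of path 2, and N5-C9 has made 28% of its change in bond order. The same two measurements at the other saddle point tell us that N2-C9 at the transition state of path 1, 1.98 Å, is shorter than N5-C4, 2.50 Å. N2-C9 has made 39% of its change in bond order at the transition state of path 1, and N5-C4 has made 20% of its change in bond order. For this pair of bonds, at the transition state of path 1, N5-C4 is less advanced than N2-C9.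

And where do the two saddle points stand on the way from the reactants to the ring? The transition state is early in both paths. With both saddle points on the board, path 2 is favoured over path 1, of the paths computed. Counted as a gap, the barrier in electronic energy above the separated molecules at ωB97M-V/def2-TZVP//B3LYP-D3(BJ)/def2-SVP in the gas phase of path 2 lies 3.2 kcal/mol below that of path 1.

Now the two rings themselves. The reaction energy in electronic energy between the separate, relaxed molecules of the two sides at ωB97M-V/def2-TZVP//B3LYP-D3(BJ)/def2-SVP in the gas phase on path 2, -56.2 kcal/mol, is higher than that on path 1, -57.4 kcal/mol. Finally, the barrier in electronic energy above the separated molecules at B3LYP-D3(BJ)/def2-SVP in the gas phase on path 1, 11.8 kcal/mol, is higher than that on path 2, 9.0 kcal/mol.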